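To name the bonds that have to be made and broken by their atom labels, start from the reaction as drawn: `C[C:8]#[N+:6][CH-:7]/[C:3](C)=[N:4]/c1ccc(C#N)cc1>>C[c:8]1[n:6][cH:7][c:3](C)[n:4]1-c1ccc(C#N)cc1`. As drawn, from left to right, this step is a ring closure of a C-imidoyl nitrile ylide to an imidazole.

The reactant is an open chain that carries a pair of formal charges. N6 bears the plus charge and stands in a triple bond to C8, which carries a methyl group. C7 bears the minus charge and one hydrogen. C3 carries the second methyl group and a double bond to N4, and N4 carries a para-cyanophenyl group.

The product is a neutral imidazole, a five-membered ring of C8, N6, C7, C3 and N4. The one new bond is C8-N4, which joins the two ends of the chain and closes the ring. The drawing shows no bond gone outright: the reacting atoms stay joined as they were, and three of their bonds change order instead. Written with localised bonds, C8-N6 drops from a triple to a double bond, C3-N4 drops to a single bond, and C7-C3 rises to a double bond. The formal charges on N6 and C7 are gone on the product side. N4 is now the ring nitrogen with the para-cyanophenyl group on it, and N6 is the ring nitrogen that bears no group. Each side of the step is a single molecule, and both hold the same atoms.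

Geometries, harmonic frequencies and energies are all computed at B3LYP-D3(BJ)/def2-SVP in the gas phase; a reaction energy here is the product side's energy less the reactant side's, taken between the reactant and the product, each at its lowest located minimum; throughout this class one molecule becomes another; free energies are for ideal gases at 298.15 K, each species at 1 atm. The electronic reaction energy of this step, -53.6 kcal/mol, becomes -48.9 kcal/mol in free energy: the correction amounts to +4.7 kcal/mol. Zero-point energy and thermal enthalpy give +1.8 kcal/mol of the correction, the entropy term +2.9 kcal/mol. Whatever the class, over 14,077 computed steps in which one molecule becomes another, the largest with 26 non-hydrogen atoms, the correction has a median of 0.0 kcal/mol, and four in five lie between -1.7 kcal/mol and +2.8 kcal/mol; so a step of no known class is estimated by its electronic reaction energy unchanged, with 2.8 kcal/mol as the margin. Within the class, over 43 counted steps, the correction has its median at +4.9 kcal/mol; +4.0 kcal/mol to +5.7 kcal/mol holds four of five; the step told here stands inside that range. For a further step of the class: add 4.9 kcal/mol to its electronic reaction energy to obtain the one in free energy; margin 0.9 kcal/mol, as far as that range reaches from the median; a margin here is on the correction alone, not on the reaction energy's own accuracy. This step by the coarser rule: -53.6 kcal/mol unchanged, against -48.9 kcal/mol from the calculation, a gap of 4.7 kcal/mol, outside that rule's margin of 2.8 kcal/mol. The class's rule on this step: -53.6 kcal/mol plus 4.9 kcal/mol gives -48.7 kcal/mol, 0.2 kcal/mol from the computed -48.9 kcal/mol, inside the class's margin of 0.9 kcal/mol; of the two the class's rule lands nearer. This step's electronic reaction energy is better taken from ωB97M-V/def2-TZVP, which on the same geometries gives -61.1 kcal/mol.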